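In `C/[N+:7]([O-:5])=[CH:3]/C1CC1.N#CC[CH:4]=[CH2:9]>>C[N:7]1[O:5][C@@H:4](CC#N)[CH2:9][C@H:3]1C1CC1` two bonds have to form, C3-C9 and O5-C4, and two double bonds have to become single: C3-N7 drops to a single bond, and C9-C4 drops to a single bond. As drawn, from left to right, this step is a 1,3-dipolar cycloaddition of a nitrone to an alkene. The nitrone `C/[N+:7]([O-:5])=[CH:3]/C1CC1` carries a formal positive charge on N7 and a formal negative charge on O5. N7 also bears a methyl group, and C3 bears one hydrogen and a cyclopropyl group. The alkene `N#CC[CH:4]=[CH2:9]` ends in a methylene carbon, C9, and its other alkene carbon, C4, bears one hydrogen and a cyanomethyl group, whose methylene links C4 to the cyano group. The oxygen end of the nitrone meets the substituted alkene carbon, and the carbon end of the nitrone meets the methylene end of the alkene. The product `C[N:7]1[O:5][C@@H:4](CC#N)[CH2:9][C@H:3]1C1CC1` is a neutral isoxazolidine, a ring of five atoms holding one nitrogen, one oxygen and three carbons. Around the ring the atoms run N7, O5, C4, C9, C3. The formal charges on N7 and O5 are gone on the product side. C3 and C4 are stereocentres in the product as drawn. Electronic energies in the gas phase are used throughout; reaction energies are differences between the separate, relaxed molecules of the two sides; only the level of the energy changes: the geometries are those of B3LYP-D3(BJ)/def2-SVP. From B3LYP-D3(BJ)/def2-SVP to ωB97M-V/def2-TZVP this step's reaction energy goes from -33.3 kcal/mol to -37.2 kcal/mol, a shift of -3.9 kcal/mol. For this class (482 counted steps), the median shift is -3.8 kcal/mol, with eight of ten between -6.0 kcal/mol and -2.4 kcal/mol; this step is among those counted and lies inside that span. For a further step in this class, take 3.8 kcal/mol off its reaction energy at B3LYP-D3(BJ)/def2-SVP to estimate the one at ωB97M-V/def2-TZVP, with a margin of 2.2 kcal/mol, that span's farthest reach from its median; that margin is on the change of level alone. Applied to this step, the rule turns -33.3 kcal/mol into -37.1 kcal/mol (less 3.8 kcal/mol); the value computed at ωB97M-V/def2-TZVP is -37.2 kcal/mol, 0.1 kcal/mol away, inside the margin.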